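We put the step on the board before anything else: `C/[N+:9]([CH2-:3])=[CH:6]\C.CCCC[C:7]#[CH:5]>>CCCC[C:7]1=[CH:5][CH2:3][N:9](C)[C@H:6]1C`. On seeing these structures the forecaster thought of a three-atom dipole running from C3 through N9 to C6 and adding across the triple bond. The step drawn here, read from left to right, is a 1,3-dipolar cycloaddition of an azomethine ylide to an alkyne. Partner A is `[CH2-:3]/[N+:9](C)=[CH:6]/C`, which bears C3, C6 and N9, and partner B is `[CH:5]#[C:7]CCCC`, which bears C5 and C7.

Let us read the drawing slowly. In partner A, N9 carries a methyl group and stands between C3, a methylene end, and C6, which bears a methyl group and a hydrogen. In partner B, C5 bears a hydrogen and C7 bears the butyl chain. Two bonds form, C3-C5 and C6-C7, and the drawn product has a five-membered ring made of N9, C3, C5, C7 and C6.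

Now we reason from the drawing alone, with no number on the board. The forecaster reasoned that C3 with C5 would be the least encumbered pairing, and that C3 would be the more carbanion-like end of the ylide. It expected C3-C5 to be the more advanced contact at the transition state. At the other end of the dipole, C6-C7 should lag, since both carbons carry a substituent and would get in each other's way. The forecaster guessed a length for each contact, the shorter for C3-C5 and the longer for C6-C7.

The forecaster reasoned that a step turning a triple bond and a charge-separated dipole into two sigma bonds and a closed ring would release much energy. It concluded that the transition state would be early, with the partners still apart. The forecaster reasoned that an alkyne with only a butyl chain would be a less willing partner than an alkene. It thought the dipole without an electron-withdrawing stabilizer worth counting too, and it inferred a figure for the barrier above the separated molecules.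

Now the calculation, and the two new contacts at the saddle point. The optimised structure has C3-C5 measuring 2.54 Å at the transition state. The forecast of 2.20 Å for C3-C5 is 0.34 Å shorter than the calculated value. The second new contact shows C6-C7 measuring 2.58 Å. The forecast of 2.45 Å for C6-C7 is 0.13 Å shorter than the calculated value and counts as a hit. For the finished ring we write beside these C3-C5 measuring 1.51 Å at the product end of the path and C6-C7 measuring 1.53 Å.

Lengths alone leave us wanting to see how far the bonds have come, so we bring in a second measure. The bond orders are of Wiberg's kind, in the IAO basis and the charges are IAO charges, at B3LYP-D3(BJ)/def2-SVP. On the board we now write C3-C5 with a bond order of 0.19 at the transition state and C6-C7 with a bond order of 0.16. How far has each travelled along its own change? C3-C5 stands at 16% of its change in bond order, and C6-C7 stands at 15% of its change in bond order. Taking the pair, the two forming bonds have made 16% of their change in bond order on average. The calculation also gives a synchronicity of 0.95 at the transition state. At the transition state, C3-C5 and C6-C7 are about equally far along.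

What about the look of the whole path and its saddle point? The path has a single stage. The blind forecast that the transition state would be early holds: this is an early transition state.

Then there are the bonds of the dipole and the triple bond, of which the drawing rewrites C6-N9 and C7-C5. Here we find C6-N9 with a bond order of 1.35 at the transition state, C3-N9 with a bond order of 1.33 and C7-C5 with a bond order of 2.67. Has any charge moved between the partners by this point? Partner A has given up 0.12 e of charge at the transition state, and partner B has taken up 0.12 e of charge at the transition state.

Before we come to any energy we fix our convention: unless something else is named, barriers are counted from the separated molecules and given in enthalpy, in the gas phase, at ωB97M-V/def2-TZVP//B3LYP-D3(BJ)/def2-SVP. Let us take the frontier orbitals of the two partners. Partner A offers the HOMO of partner A at -3.9 eV at B3LYP-D3(BJ)/def2-SVP and the LUMO of partner A at 0.1 eV at B3LYP-D3(BJ)/def2-SVP. Partner B offers the HOMO of partner B at -7.3 eV at B3LYP-D3(BJ)/def2-SVP and the LUMO of partner B at 1.0 eV at B3LYP-D3(BJ)/def2-SVP. The gap from the HOMO of partner B to the LUMO of partner A at B3LYP-D3(BJ)/def2-SVP, 7.4 eV, is larger than the gap from the HOMO of partner A to the LUMO of partner B at B3LYP-D3(BJ)/def2-SVP, 4.9 eV.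

Now the cost of reaching the saddle point. The electronic distortion energy of partner A at B3LYP-D3(BJ)/def2-SVP in the gas phase, 3.4 kcal/mol, is smaller than that of partner B, 4.8 kcal/mol. Opposite those costs stands an electronic interaction energy of -11.1 kcal/mol between the two distorted partners at the transition state at B3LYP-D3(BJ)/def2-SVP in the gas phase. For the whole step we write down a reaction energy that comes to -87.3 kcal/mol in enthalpy between the separate, relaxed molecules of the two sides at ωB97M-V/def2-TZVP//B3LYP-D3(BJ)/def2-SVP in the gas phase.

That leaves the height of the climb, which comes out in two forms. One is a barrier that comes to 2.7 kcal/mol in enthalpy above the complex of the two partners at ωB97M-V/def2-TZVP//B3LYP-D3(BJ)/def2-SVP in the gas phase. The other is a barrier that comes to 0.1 kcal/mol in enthalpy above the separated molecules at ωB97M-V/def2-TZVP//B3LYP-D3(BJ)/def2-SVP in the gas phase. The blind forecast of 14.0 kcal/mol for the barrier in enthalpy above the separated molecules at ωB97M-V/def2-TZVP//B3LYP-D3(BJ)/def2-SVP in the gas phase lies 13.9 kcal/mol over the calculated value.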